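Start with what sits on and next to the reacting atoms in `C1CC12[CH:8]=[CH:6][CH:7]=[CH:1]2.C1CC1[CH:4]=[S:9]>>C1CC1[C@H:4]1[C@H:8]2C3(CC3)[C@H:1]([CH:7]=[CH:6]2)[S:9]1`. The step drawn here, read from left to right, is a hetero-Diels-Alder reaction of a diene with a thiocarbonyl compound. In the diene, a five-membered ring, you find C8 and C1 at the two ends, each with one hydrogen, and both are bonded to the same spiro carbon, which also belongs to a cyclopropane ring. And the partner? Its carbon C4 carries one hydrogen and a cyclopropyl group, and it is double-bonded to the sulfur S9. Which bonds change? C8-C4 forms, and C1-S9 forms. C4-S9 drops to a single bond. In the diene, C8-C6 and C7-C1 each drop to a single bond, while C6-C7 rises to a double bond. What is new in the product? You now have a bridged ring system that holds sulfur, with the spiro carbon as its one-atom bridge. C4 bears hydrogen, the cyclopropyl group, sulfur and C8, all through single bonds, and S9 bears two carbons, C4 and C1. Geometries from B3LYP-D3(BJ)/def2-SVP; on them electronic energies in the gas phase, barriers from the separated molecules. This step's numbers are for its exo transition state, which lies above the endo one. 5.0 kcal/mol at B3LYP-D3(BJ)/def2-SVP, 10.1 kcal/mol at ωB97M-V/def2-TZVP: this step's barrier moves by +5.1 kcal/mol between the two. That move has a median of +6.1 kcal/mol in its class (148 steps computed alike) and runs from +3.9 kcal/mol to +7.2 kcal/mol in eight of ten: this step lies inside that span. Take what B3LYP-D3(BJ)/def2-SVP gives for the barrier of a next step computed alike, add the class's median, and the result estimates the ωB97M-V/def2-TZVP barrier within an allowance of 2.2 kcal/mol: in the class itself that held for eight of ten or more of the steps. Left as it stands, this step's 5.0 kcal/mol at B3LYP-D3(BJ)/def2-SVP lies 5.1 kcal/mol from its barrier at ωB97M-V/def2-TZVP; the median puts the sum at 11.1 kcal/mol, a distance of 1.0 kcal/mol: within the allowance. This step does not belong to the 148 steps counted.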